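What does the transition state of this step look like, and what does it cost to reach it? The step is drawn as `c1cc([c:10]([O:6][C:2](C)([CH:3]=[CH2:4])C)[cH:9][c:7]1N)-c1oc(-c2ccccc2N)nn1>>[CH:3](=[C:2](C)C)[CH2:4][C@H:9]1[C:10](C(=CC=[C:7]1N)c1oc(-c2ccccc2N)nn1)=[O:6]`. As drawn, the step is a Claisen rearrangement of an allyl aryl ether. In the reactant, O6 links the ring carbon C10 to C2, and C2 carries two methyl groups and the vinyl unit made of C3 and C4. Comparing the two sides of the drawing gives the bonds that must change: C2-O6 breaks and C4-C9 forms. C9 is the ring carbon that bears hydrogen in the reactant, and it lies between C10 and C7. The neighbouring groups can be read off as well. An amino group sits on C7, next to C9, and the other ring carbon next to C10 carries a five-membered ring with two nitrogens and one oxygen, which in turn bears an aminophenyl group. In the product, C9 carries hydrogen and the new side chain, and C10 carries O6 as a carbonyl oxygen. The drawing also demands changes in the bonds around these atoms: O6-C10 becomes double, C3-C2 rises to a double bond, and C4-C3, C10-C9 and C9-C7 drop to single bonds.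

How long are the breaking and forming bonds at the transition state? For the breaking bond, the optimised structures have C2-O6 measuring 1.46 Å in the path's first minimum and C2-O6 at 2.12 Å at the saddle point. For the forming bond, they have C4-C9 at 2.19 Å in the transition state and C4-C9 at 1.57 Å in the path's last minimum. What do the bond orders say about the same picture? Here, GFN2-xTB yielded the Wiberg bond orders. The two bonds drawn as breaking and forming show a bond order of 0.27 for C2-O6 at the transition state and a bond order of 0.33 for C4-C9. Within the side chain, the saddle point has a bond order of 1.39 for C3-C2 and a bond order of 1.50 for C4-C3. At the oxygen and in the ring, the calculation finds a bond order of 1.45 for O6-C10, a bond order of 1.19 for C10-C9 and a bond order of 1.23 for C9-C7.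

How high is this saddle point, and where does the step end? For the energies, the scale is gas-phase electronic energy, from the starting minimum, save where noted. The neural network potential OrbMol v2 supplied both energies and geometries. The step has a barrier that comes to 30.3 kcal/mol. For the two sides of the step, the calculation finds a reaction energy that comes to 4.3 kcal/mol from one end of the path to the other. One starting conformer underlies the barrier. The potential mimics ωB97M-V/def2-TZVPD. A shift fitted to DFT on related steps lowered the energy of the saddle point by three tenths of a kcal/mol.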